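Which bonds have to be made, which are gone, and what sits at the reacting atoms when the two molecules of `O=C(C(F)(F)F)[C:4]#[N+:8][S-:6].COC(=O)[C:3]#[C:1]C(F)(F)F>>COC(=O)[c:3]1[c:4](C(=O)C(F)(F)F)[n:8][s:6][c:1]1C(F)(F)F` become one ring?

As drawn, from left to right, this step is a 1,3-dipolar cycloaddition of a nitrile sulfide to an alkyne.

C4-C3 and S6-C1 are the two bonds to be made, and neither stands in the drawing of the left side. No pair of atoms bonded on the left side is parted on the right side. C4-N8 is drawn as a triple bond in the nitrile sulfide and as a ring bond in the product. C3-C1 is drawn as a triple bond in the alkyne and as a ring bond in the product.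

The nitrile sulfide is an open chain of three reacting atoms. S6 stands at its end, bonded to N8 alone, and carries a formal negative charge. N8 carries a formal positive charge and is bonded to both S6 and C4. Besides N8, C4 bears the carbonyl carbon of a trifluoroacetyl group.

The alkyne is a methyl ester. C3 bears the ester group through its carbonyl carbon, and C1 bears a trifluoromethyl group.

The product is a neutral molecule with no formal charges, built on a five-membered ring of three carbons, one nitrogen and one sulfur. In this ring, S6 is bonded to N8 and C1, while C4 is bonded to N8 and C3.

The energies are electronic, in the gas phase; one set of geometries, optimised at B3LYP-D3(BJ)/def2-SVP, serves both levels; a reaction energy is the difference between the separate, relaxed molecules of the two sides.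

This step's reaction energy reads -91.5 kcal/mol at M06-2X/def2-TZVP and -98.4 kcal/mol at ωB97M-V/def2-TZVP: the reaction energy shifts by -6.9 kcal/mol.

Among the 396 steps counted for this class, the median shift is -6.8 kcal/mol, with eight of ten between -7.8 kcal/mol and -5.9 kcal/mol; among those counted, this step lies inside that span.

As to a further step of the class, the reaction energy at ωB97M-V/def2-TZVP is estimated as the one at M06-2X/def2-TZVP less 6.8 kcal/mol, with a margin of 1.0 kcal/mol, as far as that span reaches from the median; such a margin covers the move from one level to the other and says nothing of the error left at the second.

For this step the rule yields -91.5 kcal/mol less 6.8 kcal/mol, that is -98.3 kcal/mol, against -98.4 kcal/mol at ωB97M-V/def2-TZVP; 0.1 kcal/mol apart, inside the margin.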